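`O=[S@:1]1[O:3][CH2:8][CH:9]=[CH:5][C@H:6]1c1ccc(Cl)cc1`

Student: When this ring gives up sulfur dioxide, which bonds go, and how high is the barrier?

Tutor: Begin with the ring of six atoms, S1, O3, C8, C9, C5 and C6. C6 carries the chlorophenyl group and is bonded to S1. S1 also carries an oxygen outside the ring, and O3 links S1 to the methylene carbon C8. C9 and C5 share the double bond inside the ring. As drawn, the reaction is `O=[S@:1]1[O:3][CH2:8][CH:9]=[CH:5][C@H:6]1c1ccc(Cl)cc1>>O=[S:1]=[O:3].Clc1ccc(/[CH:6]=[CH:5]/[CH:9]=[CH2:8])cc1`. As drawn, from left to right, this step is a retro-hetero-Diels-Alder loss of sulfur dioxide from a sultine to a diene.

Take your question in its two parts: the bonds can be read off the drawing, and the height comes from the calculation. Compare the two sides atom by atom. Two bonds break, C6-S1 and C8-O3. The carbon chain C6, C5, C9, C8 stays in one piece, with the chlorophenyl group still on C6 and with C8 as its methylene end. C6-C5 rises to a double bond, C9-C8 rises to a double bond, and C5-C9 drops to a single bond. O3-S1 rises to a double bond in the sulfur dioxide.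

Now for the height, and two conventions. Barriers are counted from the minimum at the reactant end of the path; unless something else is named they are given in electronic energy, in the gas phase, at B3LYP-D3(BJ)/def2-SVP. Bond orders are Wiberg bond orders in the IAO basis.

Begin with the two bonds that break, C6-S1 and C8-O3. 1% into the stretch of the path in which the bonds change, the electronic energy at B3LYP-D3(BJ)/def2-SVP in the gas phase stands at 3.9 kcal/mol above the minimum at the reactant end of the path; C6-S1 is 1.94 Å long (bond order 0.73), C8-O3 is 1.45 Å long (0.92).

How do C6-S1 and C8-O3 stand in the middle of the stretch? 50% into that stretch the energy stands at 18.2 kcal/mol; C6-S1 is 2.35 Å long (bond order 0.38), C8-O3 is 1.83 Å long (0.53).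

Where on the way does the transition state lie? The transition state lies at 53% of the stretch of the path in which the bonds change. Judged by how far the bond changes have come at the transition state, 55% on average (under 40% early, over 60% late), the transition state is central; the per cent of the stretch says where it lies on the way, which is another measure. The path runs in one stage. At the transition state the reacting atoms form a ring of six atoms, and the arrangement is endo.

How high does it stand? The calculation gives a barrier of 18.4 kcal/mol in electronic energy above the minimum at the reactant end of the path at B3LYP-D3(BJ)/def2-SVP in the gas phase. Beside it stands a barrier of 24.0 kcal/mol in electronic energy above the minimum at the reactant end of the path at ωB97M-V/def2-TZVP//B3LYP-D3(BJ)/def2-SVP in the gas phase.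

On the other side of the transition state, look again at C6-S1 and C8-O3. 97% into the stretch of the path in which the bonds change, the electronic energy at B3LYP-D3(BJ)/def2-SVP in the gas phase stands at 8.5 kcal/mol above the minimum at the reactant end of the path; C6-S1 is 2.70 Å long (bond order 0.09), C8-O3 is 2.60 Å long (0.05). At 97% of that stretch the path is not yet at its end: the energy there lies 2.6 kcal/mol above the minimum at the product end of the path. In the calculation, the step has a reaction energy in electronic energy between the minima at the two ends of the path at B3LYP-D3(BJ)/def2-SVP in the gas phase that comes to 5.9 kcal/mol.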